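The question is which bonds change, and between which labelled atoms, in `O=[C:4]=[CH:6]/[CH:3]=[C:1](/c1cccc(Cl)c1)[CH:7]=[CH2:5]>>O=[C:4]1[CH2:5][CH:7]=[C:1](c2cccc(Cl)c2)[CH:3]=[CH:6]1`. C4 is the central carbon of the ketene group, doubly bonded to oxygen and to C6. C5 is the methylene end of the vinyl group on C1, joined by a double bond to C7. Between these two reacting ends lies the chain C6, C3, C1, C7. C1 also carries the meta-chlorophenyl group, and C6, C3 and C7 each carry one hydrogen.

The step drawn here, read from left to right, is a six-electron ring closure of a dienylketene to a cyclohexa-2,4-dienone.

The bond that closes the ring is C4-C5, which forms between the ketene carbon and the methylene end. Along the chain, C4-C6 drops to a single bond, C6-C3 rises to a double bond, C3-C1 drops to a single bond, C1-C7 rises to a double bond, and C7-C5 drops to a single bond. The new ring has six carbons, with C4 now a ketone carbon bearing the oxygen between C5 and C6, and C5 a ring methylene bonded to C4 and C7.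

Barriers from the minimum at the reactant end of the path, in electronic energy, in the gas phase, on geometries optimised at B3LYP-D3(BJ)/def2-SVP.

At B3LYP-D3(BJ)/def2-SVP this step's barrier is 6.8 kcal/mol, at B3LYP-D3(BJ)/def2-TZVP 7.8 kcal/mol: a move by +1.0 kcal/mol.

Of its class 62 steps are computed alike: for them that move has a median of +1.0 kcal/mol, and eight of ten lie between +0.8 kcal/mol and +1.2 kcal/mol: this step lies inside that span.

The barrier at B3LYP-D3(BJ)/def2-TZVP of a next step computed alike is estimated by its barrier at B3LYP-D3(BJ)/def2-SVP with the class's median added, give or take 0.2 kcal/mol: in the class itself that held for eight of ten or more of the steps.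

This step's own barriers, 6.8 kcal/mol at B3LYP-D3(BJ)/def2-SVP and 7.8 kcal/mol at B3LYP-D3(BJ)/def2-TZVP, differ by 1.0 kcal/mol; once the median is added the distance is 0.0 kcal/mol (the sum: 7.8 kcal/mol): within the allowance.

This step is one of the 62 steps counted.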